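`CC(C)[C:2]#[C:8][CH2:3][O:9][S:7]C(C)(C)C`

C2-S7 to make, C3-O9 to break: where do those atoms sit in `CC(C)[C:2]#[C:8][CH2:3][O:9][S:7]C(C)(C)C>>CC(C)[C:2](=[C:8]=[CH2:3])[S@@:7](C(C)(C)C)=[O:9]`? As drawn, from left to right, this step is a [2,3]-sigmatropic rearrangement of a propargylic sulfenate to an allenyl sulfoxide. Start with the reactant, and read it along its chain. C2 and C8 share the triple bond, and C2 carries an isopropyl group. C8 is joined to C3, a methylene carbon with two hydrogens. C3 carries O9, O9 is bonded to S7, and S7 carries a tert-butyl group. What links the sulfur end of this chain to the alkyne? In the reactant, only the path through O9 and C3. Which atoms take part in the change? At the saddle point, C2, C8, C3, O9 and S7 form a ring of five atoms. And what is new in the product? C2-S7 is the new bond, and C2 now bears the isopropyl group and S7. C2-C8 is drawn as a double bond, and C8-C3 rises to a double bond, leaving C3 as a methylene end. O9, cut from C3, now has O9-S7 drawn as a double bond. Gas phase, electronic energies, barriers from the reactant at its lowest located minimum; the geometries come from B3LYP-D3(BJ)/def2-SVP. From B3LYP/def2-SVP to B3LYP-D3(BJ)/def2-SVP this step's barrier goes from 24.5 kcal/mol to 20.7 kcal/mol: by -3.8 kcal/mol. In its class the 138 steps computed alike have a median move of -2.6 kcal/mol; eight of ten moves range from -3.9 kcal/mol to -0.5 kcal/mol: this step lies inside that span. For a next step of this class computed alike, add the class's median to its barrier at B3LYP/def2-SVP and allow 2.1 kcal/mol either way for the barrier at B3LYP-D3(BJ)/def2-SVP: eight of ten or more of the steps counted came within the allowance. With no median added, this step's two barriers, 24.5 kcal/mol and 20.7 kcal/mol, are 3.8 kcal/mol apart; the median puts the sum at 21.9 kcal/mol, a distance of 1.2 kcal/mol: within the allowance. The 138 steps counted do not include this step.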